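`CC(C)[n:9]1[n:4][c:7](C)[o:3][c:6]1=O`

An isopropyl group on N9, a methyl group on C7 and a doubly bonded oxygen outside the ring on C6 are the groups at the reacting atoms in `CC(C)[n:9]1[n:4][c:7](C)[o:3][c:6]1=O>>CC(C)[N-:9][N+:4]#[C:7]C.O=[C:6]=[O:3]`.

As drawn, from left to right, this step is a loss of carbon dioxide from a 1,3,4-oxadiazol-2(3H)-one to a nitrile imine.

Which atoms make up the ring? The ring of `C[c:7]1[n:4][n:9](C(C)C)[c:6](=O)[o:3]1` has five atoms, joined in the order N9, N4, C7, O3, C6 and back to N9. The two nitrogens are neighbours, and O3 is the one oxygen in the ring.

What does each ring atom carry? N9 has three neighbours: N4, C6 and the central carbon of the isopropyl group. N4 bears no group and has a double bond to C7. C7 is bonded to N4, O3 and the methyl carbon. C6 stands between N9 and O3 and is the carbonyl carbon of the ring.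

Which bonds break? Two ring bonds break: C7-O3 and N9-C6. They cut the ring into two fragments, one of O3 and C6, the other of N9, N4 and C7. No bond forms between atoms that were apart in the ring, and one molecule on the left gives two on the right.

What is new in each fragment? C6-O3 rises to a double bond, and the fragment is `O=[C:6]=[O:3]`, with C6 now doubly bonded to both of its oxygens. The other fragment is the open chain `C[C:7]#[N+:4][N-:9]C(C)C`. In it C7-N4 is a triple bond, N4 bears a positive formal charge and N9 a negative one, while the methyl group remains on C7 and the isopropyl group on N9. N4-N9 is drawn as a single bond on both sides.

Both barriers count from the reactant at its lowest located minimum, at B3LYP-D3(BJ)/def2-SVP, with geometries and harmonic frequencies of that level, as an ideal gas at 298.15 K and 1 atm; in this class one molecule passes through the saddle point.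

A Gibbs free energy of activation adds to the electronic barrier the changes in zero-point energy, thermal enthalpy and, times minus the temperature, entropy.

The barrier goes from 54.9 kcal/mol in electronic energy to 49.9 kcal/mol in free energy: by -5.0 kcal/mol.

The entropy term alone comes to -2.4 kcal/mol: a single molecule keeps its translation and nearly all its rotation on the way to the saddle point.

83 reactions counted for the class: a median correction of -5.0 kcal/mol, four in five between -5.7 kcal/mol and -4.2 kcal/mol; here it lies inside that range.

What to try on a further reaction of the class: take off 5.0 kcal/mol, allow a margin of 0.8 kcal/mol; at least four cases in five stayed inside that.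

Here: 49.9 kcal/mol with the median correction, 49.9 kcal/mol by the calculation: 0.0 kcal/mol apart, inside the margin.

How often such an estimate holds was counted on some computed cases of the class; for further cases it may hold less often.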